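In `CCC[C:5]#[N+:1][S-:8].C[C:4](C)=[CH2:6]>>CCC[C:5]1=[N:1][S:8][CH2:6][C:4]1(C)C`, a propyl group sits on C5 of the nitrile sulfide, and C5 is joined by a triple bond to N1, which bears the formal positive charge and carries S8, the atom with the formal negative charge. The other molecule is an alkene with two different carbons: C4 carries two methyl groups and no hydrogen, while C6 is a methylene end with two hydrogens. The nitrile sulfide thus offers a chain of three heavy atoms, C5, N1 and S8, and its two outer atoms, C5 and S8, are the ones that gain new bonds in the product. The alkene has two distinct ends, so the two molecules can join in two orientations, and the drawn product shows which one is meant here: C5 is bonded to C4, and S8 is bonded to C6. Two new bonds, C5-C4 and S8-C6, therefore form in the same step. The product holds a five-membered ring, running through C5, N1, S8, C6 and C4 in that order. In this ring C5-N1, a triple bond in the nitrile sulfide, is a double bond, and C4-C6 drops to a single bond. The formal charges on N1 and S8 are absent from the product, where S8 has two single bonds, one to N1 and one to C6. C4 is now a quaternary carbon, bonded to two methyl groups, C5 and C6. C6 carries two hydrogens in the product as well and stands between S8 and C4. The propyl group stays on C5 and takes no part in the bond changes.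

Each number in a solvent rests on single points at the gas-phase geometries, in electronic energy at B3LYP-D3(BJ)/def2-SVP, and is set against the gas phase; the barrier is counted from the complex of the two partners; up to 0.5 kcal/mol counts as about the same. The calculation finds a barrier of 16.1 kcal/mol in the gas phase for this ring closure. Acetonitrile raises the barrier by 2.4 kcal/mol in the conductor-like model and raises it by 2.6 kcal/mol in SMD. Toluene raises the barrier by 1.2 kcal/mol in the conductor-like model and raises it by 1.4 kcal/mol in SMD. Acetonitrile leaves the barrier 1.2 kcal/mol above where toluene leaves it, both in the conductor-like model. By charge is meant the IAO charge. The labelled atoms are C5, N1 and S8 of the nitrile sulfide and C4 and C6 of the alkene; at them C5-C4 and S8-C6 form, C5-N1 becomes a double bond and C4-C6 drops to a single bond. At the transition state the labelled atoms bear about as much charge, signs aside, as at the reactant end of the path. Take 100 steps computed alike whose labelled atoms bear about as much charge, signs aside, at the transition state: acetonitrile in the conductor-like model lowers the barrier in 47 of them, leaves it about the same in 35 and raises it in 18; this step is among the 18 with the higher barrier; in SMD acetonitrile raises this step's barrier.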